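`CCO[C:7](OCC)=[C:6]=O.C[C:9]#[CH:4]`

The groups that differ sit on C7 in both drawings: the ketene `CCO[C:7](OCC)=[C:6]=O` carries two ethoxy groups there, each joined through its oxygen, and the ketene `CC(C)[C:7](C(C)C)=[C:6]=O` carries two isopropyl groups, each joined through a branched carbon. C6, the central ketene carbon, holds the carbonyl oxygen and stands next to C7. The partner in both members is propyne, `C[C:9]#[CH:4]`, with a hydrogen on C4 and a methyl group on C9. The ethoxy member runs as `CCO[C:7](OCC)=[C:6]=O.C[C:9]#[CH:4]>>CCO[C:7]1(OCC)[C:6](=O)[CH:4]=[C:9]1C`, and the isopropyl member is drawn the same way. C7-C9 and C6-C4 are the new bonds, C7-C6 drops to a single bond, and C4-C9 drops from a triple to a double bond. The varied groups therefore stand on an atom that gains a bond. The product as drawn is a four-membered ring.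

From these structures the forecaster reasoned that two ethoxy groups would withdraw density through the sigma framework and leave C6 the stronger electrophile. It expected two isopropyl groups to push density toward C6 and make it a poorer one. The forecaster thought that the groups on C7 would be pressed toward the methyl on C9. It judged that branched isopropyl groups would press on that methyl harder than ethoxy groups with their small oxygen atoms. The forecaster concluded that both effects would point the same way and that the ethoxy member would have the lower barrier. It guessed a size for the gap as well.

What follows is electronic energy at ωB97M-V/def2-TZVP on geometries from B3LYP-D3(BJ)/def2-SVP in the gas phase wherever nothing else is named, with each barrier counted from the separated molecules. On the direction of the effect, the blind forecast that the ethoxy member would have the lower barrier holds: the barrier in electronic energy above the separated molecules at ωB97M-V/def2-TZVP//B3LYP-D3(BJ)/def2-SVP in the gas phase for the ethoxy member, 12.2 kcal/mol, is lower than that for the isopropyl member, 30.2 kcal/mol. The blind forecast of 4.0 kcal/mol for the gap by which the ethoxy member would lie below the other, both barriers taken in electronic energy above the separated molecules at ωB97M-V/def2-TZVP//B3LYP-D3(BJ)/def2-SVP in the gas phase, came out 14.0 kcal/mol too small. From the ethoxy member to the isopropyl member, the barrier in electronic energy above the separated molecules at ωB97M-V/def2-TZVP//B3LYP-D3(BJ)/def2-SVP in the gas phase of the isopropyl member lies 18.0 kcal/mol above that of the ethoxy member.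

The varied groups stand on C7. Attention goes to C7-C9 at the transition state: how long is it in each member? C7-C9 at the transition state of the isopropyl member, 2.76 Å, is shorter than that bond at the transition state of the ethoxy member, 2.89 Å.

Length is one measure of a forming bond, and bond order is another. The bond orders are of Wiberg's kind, in the IAO basis, at B3LYP-D3(BJ)/def2-SVP. How far has C7-C9 come by that measure? The share of its change in bond order that C7-C9 has made at the transition state of the isopropyl member, 24%, is larger than that at the transition state of the ethoxy member, 8%.

The other new bond has its end at C6, next to the varied groups. What does C6-C4 look like at the same point of the path? C6-C4 at the transition state of the ethoxy member, 1.97 Å, is longer than that bond at the transition state of the isopropyl member, 1.62 Å. The question about bond order goes to this bond too. The share of its change in bond order that C6-C4 has made at the transition state of the isopropyl member, 68%, is larger than that at the transition state of the ethoxy member, 34%.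

Which of the two bonds stands further along inside each member? At the transition state of the ethoxy member, C7-C9 is less advanced than C6-C4, and at the transition state of the isopropyl member, C7-C9 is less advanced than C6-C4. Where, then, does each transition state lie on the path? The transition state of the ethoxy member is early, and the transition state of the isopropyl member is central.

Where does the step end? The two drawn products differ in the groups on C7 alone. The reaction energy in electronic energy between the separate, relaxed molecules of the two sides at ωB97M-V/def2-TZVP//B3LYP-D3(BJ)/def2-SVP in the gas phase for the ethoxy member, -59.9 kcal/mol, is lower than that for the isopropyl member, -43.4 kcal/mol.

One further pair of barriers belongs beside the first: the barrier in electronic energy above the separated molecules at B3LYP-D3(BJ)/def2-SVP in the gas phase for the ethoxy member, 6.5 kcal/mol, is lower than that for the isopropyl member, 21.4 kcal/mol.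

Does the barrier go along with the C6-C4 distance at the transition state?

In this pair the lower barrier in electronic energy above the separated molecules at ωB97M-V/def2-TZVP//B3LYP-D3(BJ)/def2-SVP in the gas phase goes with the longer C6-C4 distance at the transition state.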